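`Br[C:6]#[N+:3][O-:1].CC(C)N(C)[C:8]#[N:9]>>CC(C)N(C)[c:8]1[o:1][n:3][c:6](Br)[n:9]1`

`[CH:6]#[N+:3][O-:1].CC(C)N(C)[C:8]#[N:9]>>CC(C)N(C)[c:8]1[o:1][n:3][cH:6][n:9]1`

As drawn, from left to right, either reaction is a 1,3-dipolar cycloaddition of a nitrile oxide to a cyano group.

Both members share the same cyano partner, a cyanamide: the cyano group, C8 triple-bonded to N9, stands on an amine nitrogen that also carries a methyl and an isopropyl group. Both members also share the reacting chain of the nitrile oxide, C6 triple-bonded to N3 and N3 singly bonded to O1, with a formal positive charge on N3 and a formal negative charge on O1. In each reaction two bonds form, C6-N9 and O1-C8, and these join the ends of the chain to the two atoms of the cyano group. Each pair of atoms bonded in the reactants stays bonded in the products, so no bond breaks outright. C6-N3 drops to a double bond, and so does N9-C8. The one group that is changed sits on C6: bromine in the bromo member, hydrogen in the hydrogen member. It is bonded directly to an atom that gains a bond, C6-N9. Each product is a five-membered oxadiazole ring, running O1, N3, C6, N9, C8, with the amine nitrogen on C8. The bromo member's product keeps bromine on C6, and the hydrogen member's keeps hydrogen there.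

The level and the medium stay the same throughout: B3LYP-D3(BJ)/def2-SVP, in the gas phase; gaps of 1.0 kcal/mol or less are left uncalled; both members' barriers are counted from the separated molecules; no structure is optimised anew for the other kind of energy: geometries and harmonic frequencies are those of B3LYP-D3(BJ)/def2-SVP; the free energies are for 298.15 K, each molecule taken as an ideal gas at 1 atm; two freely moving molecules have become one body at the saddle point, which trades translation and rotation for vibration, and the free energy counts this trade where the electronic energy does not.

In electronic energy one finds a barrier of 7.0 kcal/mol for the bromo member and of 10.4 kcal/mol for the hydrogen member: the bromo member has the lower one, by 3.4 kcal/mol.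

The bromo member comes to a barrier of 18.7 kcal/mol in free energy, the hydrogen member to one of 21.7 kcal/mol, a gap of 3.0 kcal/mol with the bromo member as the lower.

The bromo member's barrier moves by +11.7 kcal/mol from electronic energy to free energy, the hydrogen member's by +11.3 kcal/mol: the gap (the hydrogen member's barrier less the bromo member's) goes from +3.4 kcal/mol to +3.0 kcal/mol and so moves by 0.4 kcal/mol.

With 60 pairs of 45 reactions of this class counted, the sizes of the moves have these medians: 12.4 kcal/mol for a barrier, 0.7 kcal/mol for a gap; for eight of ten gaps the move is 1.2 kcal/mol or less; among the 44 pairs with a called gap in electronic energy the order is the same in free energy for 36, the other way round for none and too close to call for 8; the count holds this pair too.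

If a further pair of this class is in question, the gap in free energy is estimated as the gap in electronic energy, plus or minus 1.2 kcal/mol in eight cases of ten; a single barrier is another matter: its median move, 12.4 kcal/mol, is at least twice the gap's, 0.7 kcal/mol; these numbers leave aside how near the harmonic treatment comes to the truth.

This pair's gap moves by 0.4 kcal/mol, within the 1.2 kcal/mol that eight of ten keep; and the order stands: the lower barrier is the bromo member's in electronic energy and in free energy.

How often such an estimate holds was counted on some computed cases of the class; for further cases it may hold less often.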